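`[Au+:5]<-1(<-[C:4](C)#[C:2]1c1c(O)cc(c(/C=C/C2=CC([C@@H]3C([C@H]2C3)(C)C)=O)c1[O:1]C)OC)<-[C:3]1N(C=CN1c1c(C)cccc1C)c1c(cccc1C)C`

Our organic partner is an aryl alkyne, held side-on on Au5 through C2 and C4: `[Au+:5]<-1(<-[C:4](C)#[C:2]1c1c(O)cc(c(/C=C/C2=CC([C@@H]3C([C@H]2C3)(C)C)=O)c1[O:1]C)OC)<-[C:3]1N(C=CN1c1c(C)cccc1C)c1c(cccc1C)C>>[Au:5](<-[C:3]1N(C=CN1c1c(C)cccc1C)c1c(C)cccc1C)[c:2]1[c:4]([o+:1](c2c(c(OC)cc(O)c21)/C=C/C1=CC([C@H]2C[C@@H]1C2(C)C)=O)C)C`

Let us label the board. C4 carries a methyl group, and C2 sits on an arene whose neighbouring ring carbons bear the methoxy oxygen O1 and a hydroxy group; further round that ring we find a second methoxy group and a vinyl chain ending in a bridged bicyclic ketone. The step is the attack of an ortho heteroatom on an aryl alkyne bound to gold. At the start Au5 bears a dixylyl imidazolylidene carbene. The structures and energies were obtained with OrbMol v2, which is a neural network potential. The whole is a singly charged cation, computed without a counterion. This is one step of the cycle, from a complex taken as already formed. By the drawing, C4-O1 forms, and Au5-C4 breaks.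

The forecaster saw the structures, the type of step, the method and a remark on the start, but no number. The forecaster took the strongly donating carbene to make the gold fragment a soft, moderately electrophilic acceptor, and reasoned that the oxygen-rich ring stabilised positive charge at C2, which ought to leave the metal somewhat nearer C4 in the starting complex. It reasoned that closure demanded the opposite arrangement, with O1 attacking C4 while gold slid onto C2 to become a vinyl sigma bond. It judged that the slippage, the strain of the ring closure and the weak nucleophilicity of a methoxy oxygen sharing its electrons with the arene all pointed to a real but moderate barrier, with little steric penalty from the remote xylyl groups and only a small hindrance from the methyl on C4. The product gained a strong sigma bond from gold to carbon and a benzofuran-like aromatic ring, yet it placed the charge on a costly methylated oxonium centre, which the cation could spread into the electron-rich arene and the vinyl gold unit; on balance the forecaster settled on a modestly downhill step. The transition state was pictured as fairly central and slightly early, with the new bond to O1 well advanced and gold largely slipped away from C4.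

Now we turn to the calculated path. OrbMol v2 aims to copy ωB97M-V/def2-TZVPD; a small network trained at that level on like steps corrected its electronic energies. The electronic energies hold no zero-point energy. The scale is gas-phase electronic energy, from the starting form. The path climbs over a barrier that comes to 16.6 kcal/mol. The path began from a single starting conformer. The forecast of 14.0 kcal/mol for the barrier turned out 2.6 kcal/mol too low. The second minimum sits 13.4 kcal/mol above the first, and we write 3.2 kcal/mol for the reverse step beside it. For end minus start the guess came to -6.0 kcal/mol, 19.4 kcal/mol too low.

Where is gold as the oxygen arrives? Au5-C2 stands at 2.07 Å at the saddle, against 2.26 Å in the first minimum and 2.05 Å in the second minimum, and in the first minimum the angle Au5-C2-C4 is 73°, at the saddle point 120°, in the second minimum 128°. The angle C3-Au5-C2 is 178° in the transition structure and 177° in the second minimum. What becomes of the alkyne? In the first minimum C2-C4 is 1.23 Å, at the saddle point 1.28 Å, in the second minimum 1.32 Å. Last, we put the two reacting bonds on the board. At the transition state C4-O1 is 1.90 Å, in the second minimum 1.55 Å. The guess of 2.02 Å for C4-O1 at the saddle lay 0.12 Å too long. Au5-C4 passes from 2.23 Å in the first minimum to 2.93 Å at the saddle point and to 3.04 Å in the second minimum. The guess for Au5-C4 in the transition state, 2.70 Å, ended up 0.23 Å too short.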